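`c1cnc2c[cH:5][c:3]([C:2]([N:6]3[CH:1]4CCN(CC4)C[CH2:4]3)=[O:7])cc2c1`

A: Beside the moving bond sit two groups: a quinoline ring, joined through its ring carbon C3 to the carbonyl carbon C2, and a bridged bicyclic diamine, joined through N6. Here is the molecule: `c1cnc2c[cH:5][c:3]([C:2]([N:6]3[CH:1]4CCN(CC4)C[CH2:4]3)=[O:7])cc2c1`

B: The bond in play is C2-N6, with O7 on C2. The step is a rotation around the carbon-nitrogen bond in a tertiary amide.

A: And the arms on N6?

B: They differ. C1 is a bridgehead carbon with one hydrogen and two further ring carbons, while C4 is a methylene carbon with one further ring carbon. At the far end of the cage, a second bridgehead, an amine nitrogen, ties the bridges together.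

A: On the other side of C2, C3 carries the quinoline, with the ring carbon C5 as one neighbour. What did you use for the path?

B: The structures and energies were produced by a neural network potential named OrbMol v2.

A: The drawing leaves several questions open. Which arm faces O7 at each end? Where do both arms go during the turn? Does C2-N6 stretch? Does N6 stay flat? Does the quinoline sit still? How high is the barrier?

B: Start with the arms. Before the turn C1 stands on the side of O7, and after the turn C4 does. The torsion angle O7-C2-N6-C4 goes from about 170° before the turn to 63° in the transition state and to about 0° after the turn. The dihedral angle O7-C2-N6-C1 reads -64° at the transition state, against about -5° before the turn and about -160° after the turn.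

A: And halfway through the motion?

B: At the transition state both groups on N6 lean toward O7, one on each face of the carbonyl plane.

A: Now the bonds at the carbonyl carbon.

B: C2-N6 is 1.36 Å before the turn, 1.44 Å in the transition structure and 1.37 Å after the turn. C2-O7 goes from 1.22 Å before the turn to 1.21 Å at the saddle and to 1.22 Å after the turn. Before the turn C2-C3 is 1.50 Å, at the saddle point 1.49 Å, after the turn 1.50 Å.

A: What does the nitrogen do?

B: The total of the bond angles around N6 reads about 335° at the transition state, against 360° before the turn and 355° after the turn.

A: And the quinoline?

B: A turn about C2-C3 comes with the motion. The twist about C2-C3 (zero when flat) moves from about 60° through about 0° at the saddle point to about 60°.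

A: OrbMol v2 was trained to match ωB97M-V in def2-TZVPD.

B: That brings us to the energies.

A: Energies are gas-phase electronic energy, measured from the starting minimum.

B: The path passes through a saddle point 13.6 kcal/mol above the start.

A: One initial conformer underlies the barrier.

B: The second minimum sits 1.3 kcal/mol above the first. From there the path costs 12.3 kcal/mol for the reverse step.

A: Is there a second way for this bond to turn?

B: Just one of the two paths over the top was followed.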